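Which bonds have to be made and broken in `[CH3:6][OH:3].C[C@H](c1ccc(Br)cc1)[CH:8]=[O:4]>>[CH2:6]=[O:3].C[C@H](c1ccc(Br)cc1)[CH2:8][OH:4]`, and what does the barrier of this step come to? The step drawn here, read from left to right, is an uncatalysed transfer of two hydrogens from an alcohol to a carbonyl group.

Two bonds form, H6-C8 and H3-O4, and two bonds break, H6-C6 and O3-H3. The alcohol is methanol, `[CH3:6][OH:3]`. Its carbon C6 carries O3 and three hydrogens, among them H6, and O3 carries H3. Beyond these hydrogens, nothing else stands on C6. The carbonyl partner is an aldehyde, `C[C@@H]([CH:8]=[O:4])c1ccc(Br)cc1`. Its carbon C8 is double-bonded to O4 and carries one hydrogen of its own. The third neighbour of C8 is a stereocentre, a carbon that holds a methyl group, a hydrogen and a para-bromophenyl ring. This carbon is drawn with the same configuration on both sides of the arrow, and none of its bonds changes. The bromine stands on the ring, opposite the side chain, and its bond stays as drawn. All four molecules are neutral, with no formal charge on any atom.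

H6 passes from C6 to C8, bound to carbon on both sides of the arrow. H3 passes from O3 to O4, bound to oxygen on both sides. In the same step, C6-O3 rises to a double bond and C8-O4 drops to a single bond. New on the right are formaldehyde, `[CH2:6]=[O:3]`, in which C6 bears two hydrogens and O3 bears none, and the primary alcohol `C[C@@H]([CH2:8][OH:4])c1ccc(Br)cc1`, in which C8 bears two hydrogens beside the stereocentre and O4 bears the former H3.

On geometries from B3LYP-D3(BJ)/def2-SVP throughout: electronic energies in the gas phase, with barriers from the separated molecules. -5.9 kcal/mol: by so much this step's barrier moves from B3LYP/def2-SVP, 27.0 kcal/mol, to B3LYP-D3(BJ)/def2-SVP, 21.1 kcal/mol. In its class, 38 steps computed alike, the same change comes to -4.9 kcal/mol in the median and to between -7.0 kcal/mol and -4.0 kcal/mol in eight of ten: this step lies inside that span. For a next step of this class computed alike: add the class's median to the barrier at B3LYP/def2-SVP and allow for 2.1 kcal/mol: so near the sum came to the barrier at B3LYP-D3(BJ)/def2-SVP in eight of ten or more of these steps. For this step the sum is 22.1 kcal/mol and the barrier at B3LYP-D3(BJ)/def2-SVP 21.1 kcal/mol: 1.0 kcal/mol apart, within the allowance. B3LYP-D3(BJ)/def2-SVP puts this step's barrier too low: on the same geometries ωB97M-V/def2-TZVP gives 30.5 kcal/mol.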